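Before any energy is quoted, what do the drawn structures say? The diene `Br[C:3]([CH:6]=[CH2:2])=[CH2:5]` carries a bromine atom on C3, an inner carbon of the chain; its two ends, C2 and C5, are plain methylene groups, and C6 bears a single hydrogen. The aldehyde `CC(C)[CH:4]=[O:1]` has an isopropyl group on the carbonyl carbon C4, and O1 has nothing but C4 attached.

The product `CC(C)[C@@H:4]1[CH2:2][CH:6]=[C:3](Br)[CH2:5][O:1]1` tells which atoms must meet. C2-C4 forms and C5-O1 forms, which joins the oxygen to the methylene end next to the bromine-bearing carbon. C6-C3 rises to a double bond. C2-C6 drops to a single bond, C3-C5 drops to a single bond, and C4-O1 drops to a single bond. At the saddle point the reacting atoms form a ring of six atoms, and the arrangement found is endo.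

What has to be fixed before a barrier means anything? The starting point of the count, the kind of energy, the medium and the level at which the geometries were found. In what comes next, barriers are counted from the separated molecules; unless something else is named they are given in electronic energy, in the gas phase, at B3LYP-D3(BJ)/def2-SVP.

How high is the saddle point, then, and does the answer depend on which level is asked? The saddle point and the minima on both sides were optimised once only, and each further level is a single point on those structures. For this step, on the geometries optimised at B3LYP-D3(BJ)/def2-SVP, the saddle point's and those of the minima on both sides, the barrier in electronic energy above the separated molecules in the gas phase comes to 21.8 kcal/mol at B3LYP-D3(BJ)/def2-SVP, 29.0 kcal/mol at B3LYP/6-31G(d) and 27.0 kcal/mol at ωB97M-V/def2-TZVP.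

Is the product side equally open to the choice of level? For the geometry's own level the calculation finds a reaction energy in electronic energy between the separate, relaxed molecules of the two sides at B3LYP-D3(BJ)/def2-SVP in the gas phase that comes to -27.4 kcal/mol. The second level in the list yields a reaction energy in electronic energy between the separate, relaxed molecules of the two sides at B3LYP/6-31G(d)//B3LYP-D3(BJ)/def2-SVP in the gas phase that comes to -21.7 kcal/mol. The third level returns a reaction energy in electronic energy between the separate, relaxed molecules of the two sides at ωB97M-V/def2-TZVP//B3LYP-D3(BJ)/def2-SVP in the gas phase that comes to -28.1 kcal/mol.

What remains to be known is the distance of each single-point barrier from the one at the geometry's own level. Taking the levels as before, set against B3LYP-D3(BJ)/def2-SVP, B3LYP/6-31G(d)//B3LYP-D3(BJ)/def2-SVP raises the barrier, counted from the separated molecules, by 7.2 kcal/mol, both in electronic energy in the gas phase. For the remaining level, set against B3LYP-D3(BJ)/def2-SVP, ωB97M-V/def2-TZVP//B3LYP-D3(BJ)/def2-SVP raises the barrier, counted from the separated molecules, by 5.2 kcal/mol, both in electronic energy in the gas phase.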